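In `C[C@@H:1]1[CH:5]=[C:2](c2ccccc2)[CH2:9][C:3](=O)[O:7]1>>C/[CH:1]=[CH:5]/[C:2](c1ccccc1)=[CH2:9].O=[C:3]=[O:7]`, C9-C3 and C1-O7 are the bonds that have to be broken, and no bond has to be made between atoms that start apart. The step drawn here, read from left to right, is a retro-hetero-Diels-Alder loss of carbon dioxide from a 3,6-dihydro-2-pyranone to a diene. The reactant is a six-membered ring of five carbons and one oxygen. O7 is the ring oxygen, joined to C1 and C3. C3 also carries a carbonyl oxygen, and these atoms make up the ester group of the ring. C1 is a stereocentre bearing a methyl group and one hydrogen. C5 bears one hydrogen and is double-bonded to C2, which bears the phenyl group. C9 is a methylene carbon between C2 and C3. On the carbon dioxide side, O7-C3 rises to a double bond. On the diene side, C5-C1 rises to a double bond, C9-C2 rises to a double bond, and C2-C5 drops to a single bond. The C5-C1 double bond is drawn trans, with the methyl group and C2 on opposite sides. C9 becomes the methylene end of the diene, and the phenyl group stands on the inner carbon C2. Every structure stays as optimised in the gas phase; a solvent model changes the energy alone; the level is B3LYP-D3(BJ)/def2-SVP throughout, and the kind of energy is electronic; a barrier is counted from the reactant at its lowest located minimum. The barrier of this step is 29.0 kcal/mol in a conductor-like polarizable continuum model of acetonitrile, 30.1 kcal/mol in the SMD (solvation model based on density) continuum model of acetonitrile: a change of +1.1 kcal/mol. With 493 steps of this class counted, a median shift of +0.7 kcal/mol is found, and a span of +0.3 kcal/mol to +1.1 kcal/mol for eight of ten; this step is one of the counted; it lies at the upper edge of that span. When a further step of the class is taken up, the barrier in the SMD model of acetonitrile is estimated as the one in the conductor-like model of acetonitrile plus 0.7 kcal/mol, plus or minus 0.4 kcal/mol, the span's greatest distance from the median; no error of a continuum model is in that margin, only the spread of the shift; more than half of the median shift is margin here (0.4 kcal/mol of 0.7 kcal/mol): the direction carries to a further step, the size much less so. Taking this step as the case, 29.0 kcal/mol plus 0.7 kcal/mol is 29.7 kcal/mol, and the calculation in the SMD model of acetonitrile has 30.1 kcal/mol, so that 0.4 kcal/mol lies between the two, inside the margin; the barrier in the conductor-like model of acetonitrile, left as it is, lies 1.1 kcal/mol from the value computed in the SMD model of acetonitrile.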